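`CO[C:4]1=[C:1](C)[CH2:3]C[CH2:8]1`

A methoxy group sits on C4 and a methyl group on C1, the two carbons of the ring double bond, in the step `CO[C:4]1=[C:1](C)[CH2:3]C[CH2:8]1>>CO[C:4]1=[CH:8]C[CH:3]=[C:1]1C.[H][H]`. C3 stands beside C1 and carries H3. C8 stands beside C4 and carries H8. C3 and C8 are joined through one plain methylene. The ring holds five carbons. The step drawn here, read from left to right, is a loss of dihydrogen from a five-membered ring (a 1,4-elimination across the ring). As drawn, H3-H8 forms while H3-C3 and C8-H8 break. C1-C4 drops to a single bond, and C3-C1 and C4-C8 each rise to a double bond. The two products are the diene `COC1=CCC=C1C` and dihydrogen `[H][H]`.

From these structures the forecaster reasoned that nothing in the two groups would split the step. It concluded that one transition state should join the two ends, so the path should run in a single stage. The forecaster argued that two carbon-hydrogen bonds would be traded for one hydrogen-hydrogen bond and one extra double bond, so the step should be strongly uphill. It inferred that such a climb would put the transition state late. The forecaster expected the hydrogens to have to travel before they could bond, so C8-H8 should change before H3-H8. The forecaster expected the methoxy and methyl groups to lower the barrier a little from that of the bare ring.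

To follow the path, note that unless something else is named, an energy here is an electronic energy at B3LYP-D3(BJ)/def2-SVP in the gas phase and a barrier is counted from the minimum at the reactant end of the path. The bond orders are of Wiberg's kind, in the IAO basis.

Where does the transition state lie? The transition state lies at 40% of the stretch of the path in which the bonds change. The atoms to watch there are H3, H8, C3 and C8. 40% of the way along the stretch of the path in which the bonds change, the electronic energy at B3LYP-D3(BJ)/def2-SVP in the gas phase lies 59.8 kcal/mol above the minimum at the reactant end of the path; H3-H8 measures 1.01 Å (bond order 0.47), H3-C3 measures 1.56 Å (0.41), C8-H8 measures 1.56 Å (0.41). On the position of that saddle point, the blind forecast that the transition state would be late does not hold: the three forming and breaking bonds have made 53% of their change in bond order at the transition state, on average: by that measure (under 40% early, over 60% late) it is central; where it lies on the way, in per cent of the stretch, is another measure.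

Do H3-C3 and C8-H8 change one after the other? Along the path H3-C3 and C8-H8 change together. H3-C3 and C8-H8 are about equally far along at the transition state. As for the sequence of C8-H8 and H3-H8, the blind forecast that C8-H8 would change before H3-H8 along the path has the numbers leaning its way: the bond orders at the transition state put C8-H8 ahead, though the lead is not wide enough on every measure for a firm call. The forecast that the path would run in one stage holds: the path has a single stage.

The climb comes out as a barrier that comes to 63.7 kcal/mol above the minimum at the reactant end of the path, in electronic energy at ωB97M-V/def2-TZVP//B3LYP-D3(BJ)/def2-SVP in the gas phase. The path's own figure is a barrier that comes to 59.8 kcal/mol above the minimum at the reactant end of the path, in electronic energy at B3LYP-D3(BJ)/def2-SVP in the gas phase. The blind forecast of 68.0 kcal/mol for the barrier in electronic energy above the minimum at the reactant end of the path at B3LYP-D3(BJ)/def2-SVP in the gas phase came out 8.2 kcal/mol too high.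

Then the atoms to follow are again H3, H8, C3 and C8. 92% of the way along the stretch of the path in which the bonds change, the electronic energy at B3LYP-D3(BJ)/def2-SVP in the gas phase lies 42.3 kcal/mol above the minimum at the reactant end of the path; H3-H8 measures 0.78 Å (bond order 0.91), H3-C3 measures 2.10 Å (0.05), C8-H8 measures 2.08 Å (0.06). From the point at 92% of that stretch the energy has 14.5 kcal/mol yet to fall to the minimum at the product end of the path. The calculation puts the step at a reaction energy of 27.8 kcal/mol between the minima at the two ends of the path, in electronic energy at B3LYP-D3(BJ)/def2-SVP in the gas phase.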